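What could the forecaster see, and what could it not? It saw the two structures, the bonds that change, the level of theory and the medium, and it saw no number of the calculation. The reaction as drawn is `COC(=O)[N-:1][N+:6](C)=[CH2:3].CO[C:8](C)=[CH2:9]>>COC(=O)[N:1]1[N:6](C)[CH2:3][CH2:9][C@@:8]1(C)OC`.

As drawn, from left to right, this step is a 1,3-dipolar cycloaddition of an azomethine imine to an alkene.

Partner A is `[CH2:3]=[N+:6](C)[N-:1]C(=O)OC`, which bears N1, C3 and N6, and partner B is `[CH2:9]=[C:8](C)OC`, which bears C8 and C9.

What can be read off the drawing? In partner A, C3 is a methylene carbon joined by a double bond to N6. N6 bears a methyl group and the positive charge. N1 bears the negative charge and the ester group. In partner B, C8 bears a methoxy group and a methyl group, and a double bond joins it to the methylene carbon C9. The new bonds are C3-C9 and N1-C8. The product holds a ring of five atoms.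

How did the forecaster picture the meeting of the two partners? The forecaster reasoned that C9 was the nucleophilic end of partner B and that C8 was its electrophilic end. It reasoned that C9 would reach for C3 and that N1 would close onto C8. The forecaster expected the main charge transfer to run from the alkene into the dipole through C3-C9.

What should the transition state look like, on that reasoning? The forecaster expected a lopsided structure. C3-C9 should be the well-advanced bond, since the main charge transfer should happen there. N1-C8 should lag far behind, since the closure at nitrogen should only need to come once charge had passed. The forecaster thought that the good match of the two ends should ease the climb from the complex of the partners. It expected an early transition state, with one bond hardly begun and the partners still far apart overall.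

How high is the climb in the calculation? Unless the sentence names something else, read every energy as electronic energy at ωB97M-V/def2-TZVP on geometries from B3LYP-D3(BJ)/def2-SVP in the gas phase and every barrier as measured from the complex of the two partners. The overall step comes with a reaction energy of -48.5 kcal/mol between the minima at the two ends of the path, in electronic energy at ωB97M-V/def2-TZVP//B3LYP-D3(BJ)/def2-SVP in the gas phase. For the climb itself, the calculation gives a barrier of 6.4 kcal/mol above the complex of the two partners, in electronic energy at ωB97M-V/def2-TZVP//B3LYP-D3(BJ)/def2-SVP in the gas phase. The blind forecast of 11.0 kcal/mol for the barrier in electronic energy above the complex of the two partners at ωB97M-V/def2-TZVP//B3LYP-D3(BJ)/def2-SVP in the gas phase turned out 4.6 kcal/mol too high.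

Where do the reacting atoms stand at the saddle point? The optimised structure has a C3-C9 distance of 2.29 Å at the transition state. The forecast of 2.10 Å for C3-C9 turned out 0.19 Å too short. The end point for this pair of carbons is a C3-C9 distance of 1.53 Å at the product end of the path.

And the pair of nitrogen and carbon atoms? The saddle point shows an N1-C8 distance of 2.55 Å at the transition state. The forecast of 2.60 Å for N1-C8 turned out 0.05 Å too long, which counts as a hit. The path ends with an N1-C8 distance of 1.49 Å at the product end of the path.

What remains is the electronic look of the saddle point. The bond orders are of Wiberg's kind, in the IAO basis and the charges are IAO charges, at B3LYP-D3(BJ)/def2-SVP. The calculation finds a bond order of 0.30 for C3-C9 at the transition state and a bond order of 0.12 for N1-C8. The two bonds drawn double in the partners stand at a bond order of 1.45 for C3-N6 and a bond order of 1.53 for C9-C8. Turning to charge, partner A has taken up 0.13 e of charge at the transition state, and partner B has given up 0.13 e of charge at the transition state.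

How far along the path does all this lie? C3-C9 has covered 29% of the way to its product bond order at the transition state, and N1-C8 has covered 12% of the way to its product bond order. On average the two forming bonds stand at 20% of their change in bond order. The structure has a synchronicity of 0.59 at the transition state. The blind forecast that the transition state would be early holds: this is an early transition state.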